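Groups first, for later me: on the nitrile oxide `[O-:4][N+:8]#[C:6]Br` a bromine sits directly on C6, and on the alkyne `C[C:1]#[C:5]N(C)C` a dimethylamino group sits on C5 and a methyl group on C1. The whole step as drawn: `Br[C:6]#[N+:8][O-:4].CN(C)[C:5]#[C:1]C>>CN(C)[c:5]1[c:6](Br)[n:8][o:4][c:1]1C`. As drawn, from left to right, this step is a 1,3-dipolar cycloaddition of a nitrile oxide to an alkyne. In the nitrile oxide, C6 is triply bonded to N8, N8 carries the formal positive charge, and O4, bonded to N8, carries the formal negative charge. The triple bond of the alkyne runs between C5 and C1, and neither of these carbons bears a hydrogen. Two bonds form: C6-C5 joins the carbon with the bromine to the alkyne carbon with the amino group, and O4-C1 joins the oxygen to the alkyne carbon with the methyl group. C6-N8 and C5-C1, both triple as drawn in the reactants, are ring bonds in the product. New in `C[c:1]1[o:4][n:8][c:6](Br)[c:5]1N(C)C` is a five-membered ring, in which C6 is bound to bromine, N8 and C5, and C1 is bound to O4, C5 and methyl. Gas phase, electronic energies, barriers from the complex of the two partners; the geometries come from B3LYP-D3(BJ)/def2-SVP. Between M06-2X/def2-TZVP and ωB97M-V/def2-TZVP this step's barrier moves by -3.4 kcal/mol: from 23.7 kcal/mol to 20.3 kcal/mol. In its class the 37 steps computed alike have a median move of -2.2 kcal/mol; between -3.4 kcal/mol and -1.4 kcal/mol fall eight of ten moves: this step lies at the lower edge of that span. The rule to carry over to a next step of this class computed alike: barrier at M06-2X/def2-TZVP plus the class's median gives the barrier at ωB97M-V/def2-TZVP, within 1.2 kcal/mol for eight of ten or more of the steps counted. If nothing is added, this step's barrier at M06-2X/def2-TZVP is 3.4 kcal/mol off the one at ωB97M-V/def2-TZVP; adding the median gives 21.5 kcal/mol and leaves 1.2 kcal/mol: within the allowance. This step is one of the 37 steps counted.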